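`[Cu:3]<-1(<-[P:1](C)(C)C)(<-[CH:2](COc2ccccc2/C=C2\C(=O)N(c3cccc(c3)Cl)N=C2C)=[CH2:5]1)[B:4]1OC(C)(C)C(C)(C)O1`

The organic partner is an allyl aryl ether, held side-on on Cu3 through its terminal alkene carbons C2 and C5; the aryl ring carries, beside the ether oxygen, a second alkene linking it to a pyrazolone ring with a methyl group and a chlorophenyl group. `[Cu:3]<-1(<-[P:1](C)(C)C)(<-[CH:2](COc2ccccc2/C=C2\C(=O)N(c3cccc(c3)Cl)N=C2C)=[CH2:5]1)[B:4]1OC(C)(C)C(C)(C)O1>>[Cu:3]([C@H:2]([CH2:5][B:4]1OC(C)(C(O1)(C)C)C)COc1c(cccc1)/C=C1/C(C)=NN(C1=O)c1cccc(c1)Cl)<-[P:1](C)(C)C`. What happens here is the shift of a boryl group from copper to the end carbon of a bound alkene. The ligands of Cu3 at the start include trimethylphosphine, together with B4, the boron of a pinacol boryl group. In the drawing C5-B4 forms while Cu3-B4 and Cu3-C5 break. The drawn product is an alkyl copper species: C2 stays on Cu3 as a stereocentre that bears the ether methylene, and P1 stays on the metal. Does the alkene also add the opposite way round? The direction of addition was fixed by the drawing and not found by the calculation, and the direction with Cu3 on C5 is not told here. Does the alkene beside the pyrazolone ring take part? No other reactive group of the molecule was tested. Which spin state applies? The complex was computed as a singlet at all three points. Behind energies and coordinates stands a neural network potential, OrbMol v2; OrbMol v2 imitates ωB97M-V/def2-TZVPD, and a small network taught at this level on like steps corrected geometries and energies alike. What happens to the bonds that leave copper? Cu3-B4 is 2.03 Å before the step and 2.04 Å at the transition state. Before the step Cu3-C5 is 2.00 Å, at the saddle point 1.97 Å, after the step 2.91 Å. How does the contact with C2 develop? Before the step Cu3-C2 is 2.07 Å, at the saddle point 2.00 Å, after the step 1.96 Å. What becomes of the alkene bond? C2-C5 reads 1.48 Å in the transition structure, against 1.39 Å before the step and 1.54 Å after the step. Does the phosphine keep its place on the metal? Cu3-P1 is 2.23 Å before the step, 2.16 Å at the saddle point and 2.22 Å after the step. How long is the new bond? After the step C5-B4 comes to 1.56 Å. How far has it formed at the transition state? No length is given for C5-B4 at the saddle point, where the method is less sure. Gas-phase electronic energy is meant, counted from the starting form. The step requires a climb of 10.7 kcal/mol to the saddle point. The barrier comes from a single initial conformer. The second minimum sits 23.3 kcal/mol below the first. The other steps of the cycle were not calculated.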